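Question: for the addition of `CCC` to `C[CH-]/[NH+]=N\C`, what did a forecast made from the structures alone say about the transition state and the barrier, and how does each of its statements stand against the calculation?

The forecaster could see the two reactants, the product `CNNC(C)C(C)C`, and which bonds change; it could see no energy, no length and no bond order. The whole step, with labels, is `C/[N:6]=[NH+:9]\[CH-:2]C.C[CH2:7]C>>C[NH:6][NH:9][CH:2](C)[CH:7](C)C`. As drawn, the first reactant has a formal negative charge on C2 and a formal positive charge on N9, and N9 is double-bonded to N6. The second reactant gives up H7 from its middle carbon C7. In the product, C2-C7 is a new bond, N6-H7 is a new bond, and C7-H7 is lost. The atoms C2, N9, N6, H7 and C7 form a ring of five at the saddle point, and the product is one neutral molecule.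

The forecaster reasoned that the bond from C7 to H7 has no neighbouring group that would polarise or weaken it. It thought that the two methyl groups on C7 would give only mild support to negative character developing there, though even that is probably mistaken, as methyl groups are weak donors that tend to destabilise a negative charge on carbon. The forecaster argued that an alkane would offer the charged partner little help by charge transfer, and that the hydrogen would have to shift in a bent arrangement within the five-membered ring. The forecaster concluded that the barrier should be high although the product should be much more stable than the reactants. For the geometry, the forecaster pictured the hydrogen shift as roughly balanced between its two ends, with N6-H7 expected to be somewhat stretched from its product value. It expected C2-C7 to be long and only partly made. The forecaster judged that the stability of the product would pull the saddle point toward the reactants while the difficult hydrogen shift would push it toward the product, so that the transition state should be central.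

Now the geometry of the saddle point, where the calculation gives C2-C7 at 2.67 Å and N6-H7 at 1.23 Å and C7-H7 at 1.48 Å at the transition state. To weigh the bonds against each other a scale is needed: charges are IAO charges and bond orders are Wiberg bond orders in the IAO basis, at B3LYP-D3(BJ)/def2-SVP on the data set's geometries. On that scale the calculation gives a bond order of 0.32 for C2-C7 at the transition state, a bond order of 0.53 for N6-H7 and a bond order of 0.40 for C7-H7. On the two bonds of the hydrogen: at the transition state, N6-H7 and C7-H7 are about equally far along. On the carbon-carbon bond beside them: C2-C7 has made 33% of its change in bond order at the transition state, and at the transition state, N6-H7 is further along than C2-C7. For all three bonds, on average the three forming and breaking bonds stand at 50% of their change in bond order at the transition state. The calculation also gives a synchronicity of 0.83 at the transition state. Within the charged partner it gives a bond order of 1.39 for C2-N9 at the transition state and a bond order of 1.07 for N9-N6. The charges it gives are -0.27 e on C7 and 0.17 e on H7.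

The question of height comes next, and it needs a convention: the level is B3LYP-D3/TZVP in the gas phase and the energies are given in electronic energy, unless something else is named; a barrier is counted from the separate reactants, each as the data set optimised it on its own. The RGD1 data set gives the energies, at B3LYP-D3/TZVP; ours, on the set's geometries, are the bond orders and charges, at B3LYP-D3(BJ)/def2-SVP; the set assigned the saddle point to this reaction with a trained classifier, and it reports no path followed from it at a DFT level. The calculation gives a barrier of 48.3 kcal/mol in electronic energy at B3LYP-D3/TZVP in the gas phase (above the separate reactants, each as the data set optimised it on its own). For the balance of the two sides it gives a reaction energy in electronic energy at B3LYP-D3/TZVP in the gas phase (between the molecules of the two sides, each as the data set optimised it on its own) that comes to -25.8 kcal/mol. For the back reaction it gives a reverse barrier in electronic energy at B3LYP-D3/TZVP in the gas phase (above the product as the data set optimised it on its own) that comes to 74.0 kcal/mol.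

The verdicts follow, item by item. On the position of the saddle point: the blind forecast that the transition state would be central holds: this is a central transition state. On the nitrogen-hydrogen distance: the blind forecast of 1.35 Å for N6-H7 at the transition state came out 0.12 Å too long, which counts as a hit. On the carbon-carbon distance: the forecast of 2.25 Å for C2-C7 came out 0.42 Å too short. On the height: the blind forecast of 38.0 kcal/mol for the barrier in electronic energy at B3LYP-D3/TZVP in the gas phase (above the separate reactants, each as the data set optimised it on its own) came out 10.3 kcal/mol too low.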